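In `O=C[C@:9]1([N+:6](=[O:7])[O-:2])CCCCC[CH2:8]1>>O=C[C:9]1=[CH:8]CCCCC1.[N:6](=[O:7])[OH:2]`, how far has each of the bonds that change come at the transition state? As drawn, from left to right, this step is a five-centre loss of nitrous acid from a nitroalkane.

The reactant is a seven-membered carbocycle. One ring carbon, C9, bears both a nitro group and a formyl group, and its ring neighbour C8 bears the hydrogen H8. The drawing demands three changes. H8-C8 breaks, H8-O2 forms on an oxygen of the nitro group, and C9-N6 breaks, which detaches the nitrogen with both its oxygens. C8-C9 rises to a double bond in the ring, and the formyl group stays on C9. Two questions are open from the drawing alone. Does the path pass through an intermediate, or does a single saddle point carry all of these changes? And what is the state of each bond at that point?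

On the first question, the path runs in one stage. The transition state is s-cis: the oxygen of the non-reacting carbonyl group on C9 lies on the same side of its bond to C9 as the forming double bond C8-C9. The optimised structure has H8-O2 at 1.31 Å and H8-C8 at 1.33 Å and C9-N6 at 2.33 Å at the transition state. The two breaking bonds start from an H8-C8 distance of 1.10 Å at the reactant end of the path and a C9-N6 distance of 1.54 Å.

How far has each bond come? By bond order is meant the Wiberg bond order in the IAO basis, by charge the IAO charge, at B3LYP-D3(BJ)/def2-SVP. C9-N6 has made 80% of its change in bond order at the transition state, and H8-C8 has made 55% of its change in bond order. For the new bond, H8-O2 has made 48% of its change in bond order. C9-N6 is further along than H8-O2 at the transition state, and at the transition state, H8-C8 is less advanced than C9-N6. The bonds around them stand at a bond order of 1.38 for C8-C9 at the transition state, a bond order of 1.34 for N6-O2 and a bond order of 1.69 for N6-O7.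

Where does this point lie between reactant and product? The saddle point is late, and the three forming and breaking bonds have made 61% of their change in bond order on average at the transition state. The calculation assigns a synchronicity of 0.84 at the transition state. What of the moving hydrogen? The saddle point has a single imaginary frequency of 1291i cm-1. Along the path H8-C8 and H8-O2 change together, and C9-N6 makes up 0% of the stretching of the three forming and breaking bonds in the imaginary mode.

Which way does charge shift? N6 carries 0.54 e on N6 at the reactant end of the path and 0.29 e on N6 at the transition state. The hydrogen H8 carries 0.15 e on H8 at the reactant end of the path and 0.28 e on H8 at the transition state.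

How high is the climb to this point? Unless something else is named, an energy here is an electronic energy at ωB97X-D/def2-SVP on geometries from B3LYP-D3(BJ)/def2-SVP in the gas phase and a barrier is counted from the minimum at the reactant end of the path. The step requires a barrier of 44.8 kcal/mol above the minimum at the reactant end of the path, in electronic energy at ωB97X-D/def2-SVP//B3LYP-D3(BJ)/def2-SVP in the gas phase. And where does it end? The two products stand at a reaction energy of 15.7 kcal/mol between the minima at the two ends of the path, in electronic energy at ωB97X-D/def2-SVP//B3LYP-D3(BJ)/def2-SVP in the gas phase.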